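Let us put on the board what the forecaster could see, and what not. It could see the two reactants, `N=[C:9]=[CH:7][CH:3]=[CH2:8]` and `C=[CH:2]N`, the product `[H]/N=[C:9](/[CH:7]=[CH:3]\[CH3:8])[C:2](=C)N`, and which bonds change. It saw no number of the calculation.

We read the drawings ourselves before we go on. C2 carries an amino group, a double bond to a methylene carbon, and H2. C9 is the middle carbon of the cumulated unit, doubly bonded to nitrogen on one side and to C7 on the other. C7 is joined to C3, and C3 to the terminal methylene C8. Between reactants and product, C9-C2 forms, C8-H2 forms and C2-H2 breaks. In the drawings C9-C7 drops to a single bond, C7-C3 rises to a double bond and C8-C3 drops to a single bond. The reacting atoms C2, H2, C8, C3, C7 and C9 form a ring of six atoms at the transition state.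

Now the forecast. The forecaster reasoned that H2 leaves a vinylic carbon and that a strong bond to hydrogen would have to break without allylic assistance. It thought that the amino group would offer C2 scant support. The forecaster argued that the sigma bond breaking at such a centre, in a demanding cyclic geometry, should make the barrier high. It expected the bond from C2 to H2 to be moderately stretched, with the hydrogen roughly shared between C2 and C8. The forecaster judged that the new carbon-carbon bond should be fairly advanced because C2 would have to lean on C9 as it gives up the hydrogen. With the hydrogen shared and the carbon-carbon bond partly made, one would expect a central transition state.

Bond orders (Wiberg, IAO basis) and IAO charges are ours, at B3LYP-D3(BJ)/def2-SVP on the geometries of the RGD1 data set. The saddle point and the energies are that set's own: electronic energies at B3LYP-D3/TZVP in the gas phase, each side as the set optimised it, each molecule on its own. The set assigned the saddle point to this reaction with a trained classifier, and it reports no path followed from it at a DFT level.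

We take the geometry of the ring to begin with, at the new carbon-carbon contact. The optimised saddle point has a C9-C2 distance of 2.04 Å at the transition state. On that length, the forecast of 1.95 Å for C9-C2 is 0.09 Å shorter than the calculated value and counts as a hit. Next to it stands the bond that C2 gives up, and here we find a C2-H2 distance of 1.30 Å. The forecast of 1.35 Å for C2-H2 is 0.05 Å longer than the calculated value and counts as a hit. The other side of the hydrogen shows a C8-H2 distance of 1.49 Å.

How do the bond orders look in the same picture? Around the hydrogen we have a C2-H2 bond order of 0.53 and a C8-H2 bond order of 0.36. For the carbon-carbon contact the analysis gives a C9-C2 bond order of 0.43. The carbon chain of the ring shows a C9-C7 bond order of 1.30, a C7-C3 bond order of 1.48 and a C8-C3 bond order of 1.39.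

How far has each bond come? In shares of the change: C9-C2 has made 44% of its change in bond order, and C2-H2 has made 44% of its change in bond order. C2-H2 and C9-C2 are about equally far along at the transition state. For the remaining bond, C8-H2 has made 38% of its change in bond order at the transition state. On average the three forming and breaking bonds stand at 42% of their change in bond order. That brings us to the look of the transition state: the blind forecast that the transition state would be central holds: the saddle point is central.

The energies remain. The product side comes with a -31.5 kcal/mol reaction energy. For the way back we write down a reverse barrier above the product that comes to 73.9 kcal/mol. In the forward direction the calculation finds a barrier above the separate reactants that comes to 42.4 kcal/mol. Beside this number we note that the blind forecast of 50.0 kcal/mol for the barrier lies 7.6 kcal/mol over the calculated value.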